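Start with the groups on the reacting atoms, read off the drawing: `CC[C@@H:6]1[CH:3]=[CH:4][CH2:1][N:7]=[N:2]1>>CC/[CH:6]=[CH:3]/[CH:4]=[CH2:1].[N:7]#[N:2]`. C6 carries an ethyl group and one hydrogen, and it is the one stereocentre on the left side. C1 is a bare methylene, with two hydrogens and no substituent. N2 and N7 carry neither hydrogen nor any group. Next door, C3 and C4 carry one hydrogen each and share the carbon-carbon double bond: C3 is bonded to C6, and C4 is bonded to C1. The ethyl group is therefore the one substituent on the whole ring, and its carbon attachment point, C6, stands between N2 and the alkene carbon C3. The left-hand molecule is a six-membered ring, and going round it gives C6, C3, C4, C1, N7, N2, then C6 again.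

The step drawn here, read from left to right, is a retro-Diels-Alder loss of dinitrogen from a 3,6-dihydropyridazine to a diene.

Now the account of the bonds, going round the ring. C6-N2 breaks. C1-N7 breaks. These are the two connections lost, and the list of changes holds no connection between atoms that were unbonded on the left. With both of those gone, N2 and N7 leave the carbon framework as one molecule, dinitrogen, and N7-N2 goes from the double bond drawn in the ring to the triple bond drawn on the right. In the same step, C6-C3 rises to a double bond, C4-C1 rises to a double bond, and C3-C4 drops to a single bond. The four ring carbons thus open into a chain running C6, C3, C4, C1, which is the diene. The ethyl group stays on C6, so one end of the diene bears that group and one hydrogen, while C1 ends up as a terminal methylene. The stereocentre at C6 is gone on the right, and the C6-C3 double bond is drawn trans. So the two bonds that break are drawn with different carbon ends: C6-N2 at the carbon with the ethyl group, C1-N7 at the unsubstituted methylene.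

A bond's progress is the share made of its change in Wiberg bond order from end to end of the path; the energies, electronic, in the gas phase, at B3LYP-D3(BJ)/def2-SVP, count from the minimum at the reactant end of the path.

The barrier comes to 8.4 kcal/mol, the reaction energy to -31.8 kcal/mol.

The saddle point has C6-N2 at 1.84 Å (bond order 0.57) and C1-N7 at 1.81 Å (bond order 0.61).

The 274 steps of its class, computed alike, have a median of 38% for how far the two breaking bonds have come at the saddle point, and eight of ten lie between 35% and 41%; here it is 37% on the mean: this step lies inside that span.

Up to a reaction energy of -31.5 kcal/mol, their median, these steps make up the more downhill half, with saddle points at a median of 38%; the other half at 39%: within a point of each other: in this class the two halves do not part; this step is of the more downhill half.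

Beside two other classes computed alike, from the most downhill on, each with its median reaction energy and the median of how far the bonds have come at its saddle points: this step's own class, 274 steps: -31.5 kcal/mol, 38%; 614 steps of the kind a hetero-Diels-Alder reaction of a diene with a heterodienophile: -15.4 kcal/mol, 43%; 71 steps of the kind a 1,3-dipolar cycloaddition of nitrous oxide to an alkene: +0.9 kcal/mol, 42%.

In this step's class the bonds have come within 3 points of the class's median in eight of ten or more of the steps: so much to allow for on a next step of the class. At the more reliable ωB97M-V/def2-TZVP the median reaction energy for the 1,3-dipolar cycloaddition of nitrous oxide to an alkene would be about -5 kcal/mol in place of +0.9 kcal/mol, so over half of the steps counted for it are downhill, not uphill.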